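I start with the drawing: `CC(C)/[CH:2]=[S+:5]/[O-:4].COC(=O)OC[C:3]#[CH:7]>>COC(=O)OC[C:3]1=[CH:7][C@H:2](C(C)C)[S:5][O:4]1`. C2 carries an isopropyl group and one hydrogen. C2 is double-bonded to S5, and S5 carries O4. C3 carries a methylene group, and that methylene carries a methyl carbonate. C7 carries one hydrogen. Two bonds form: C2-C7 and O4-C3. C2-S5 drops to a single bond. The product is a five-membered ring holding C2, C7, C3, O4 and S5.

As drawn, from left to right, this step is a 1,3-dipolar cycloaddition of a sulfine (a thiocarbonyl oxide) to an alkyne.

What should the climb cost? The forecaster judged the sulfine a rather poor dipole with a strongly polarized sulfur-oxygen bond. It expected that to set the barrier. The isopropyl group was expected to add a small penalty against the bare alkyne terminus. The carbonate should act as a weak inductive withdrawer and help slightly. The loss of the triple bond and the carbon-sulfur double bond should make the step clearly downhill. The forecaster reasoned that the weak sulfur-oxygen single bond of the ring and the ring itself would temper the gain.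

Now I want a number. What follows is electronic energy at ωB97M-V/def2-TZVP on geometries from B3LYP-D3(BJ)/def2-SVP in the gas phase wherever nothing else is named, with each barrier counted from the separated molecules. The step faces an 18.2 kcal/mol barrier in electronic energy above the separated molecules at ωB97M-V/def2-TZVP//B3LYP-D3(BJ)/def2-SVP in the gas phase. On the barrier, the blind forecast of 22.0 kcal/mol for the barrier in electronic energy above the separated molecules at ωB97M-V/def2-TZVP//B3LYP-D3(BJ)/def2-SVP in the gas phase lies 3.8 kcal/mol over the calculated value.

I move through the kinds of energy. With zero-point energy I have a 19.1 kcal/mol barrier in electronic energy with zero-point energy above the separated molecules at ωB97M-V/def2-TZVP//B3LYP-D3(BJ)/def2-SVP in the gas phase. Enthalpy comes next, with an 18.7 kcal/mol barrier in enthalpy above the separated molecules at ωB97M-V/def2-TZVP//B3LYP-D3(BJ)/def2-SVP in the gas phase. Free energy brings a 31.8 kcal/mol barrier in free energy (harmonic, 1 atm) above the separated molecules at ωB97M-V/def2-TZVP//B3LYP-D3(BJ)/def2-SVP in the gas phase. The treatment of the low modes brings a 32.9 kcal/mol barrier in free energy (low modes after Grimme, 1 atm) above the separated molecules at ωB97M-V/def2-TZVP//B3LYP-D3(BJ)/def2-SVP in the gas phase.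

Then the standard state. The standard state of a free energy of dissolved molecules is the reference concentration at which each species is counted, a molar scale in place of a pressure. On that scale I write down a 29.9 kcal/mol barrier in free energy (harmonic, 1 M) above the separated molecules at ωB97M-V/def2-TZVP//B3LYP-D3(BJ)/def2-SVP in the gas phase. With the low modes treated as well, I write down a 31.0 kcal/mol barrier in free energy (low modes after Grimme, 1 M) above the separated molecules at ωB97M-V/def2-TZVP//B3LYP-D3(BJ)/def2-SVP in the gas phase.

The method comes next. Keeping the structures of the saddle point and of the minima on both sides as B3LYP-D3(BJ)/def2-SVP gave them, the barrier in electronic energy above the separated molecules in the gas phase is 7.6 kcal/mol at B3LYP-D3(BJ)/def2-SVP, 15.7 kcal/mol at B3LYP-D3(BJ)/def2-TZVP, 12.7 kcal/mol at ωB97X-D/def2-SVP, 20.7 kcal/mol at ωB97X-D/def2-TZVP and 18.2 kcal/mol at ωB97M-V/def2-TZVP. I go through the shifts one by one. In electronic energy in the gas phase, the change from B3LYP-D3(BJ)/def2-SVP to B3LYP-D3(BJ)/def2-TZVP//B3LYP-D3(BJ)/def2-SVP raises the barrier, counted from the separated molecules, by 8.1 kcal/mol. Next, in electronic energy in the gas phase, the change from B3LYP-D3(BJ)/def2-SVP to ωB97X-D/def2-SVP//B3LYP-D3(BJ)/def2-SVP raises the barrier, counted from the separated molecules, by 5.1 kcal/mol. Then, in electronic energy in the gas phase, the change from B3LYP-D3(BJ)/def2-SVP to ωB97X-D/def2-TZVP//B3LYP-D3(BJ)/def2-SVP raises the barrier, counted from the separated molecules, by 13.1 kcal/mol.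

Solvent comes last. Going from the gas phase to a conductor-like polarizable continuum model of acetonitrile at B3LYP-D3(BJ)/def2-SVP, in electronic energy, raises the barrier, counted from the separated molecules, by 3.0 kcal/mol. Next, going from the gas phase to the SMD (solvation model based on density) continuum model of acetonitrile at B3LYP-D3(BJ)/def2-SVP, in electronic energy, raises the barrier, counted from the separated molecules, by 2.4 kcal/mol. I turn to the other solvent. Going from the gas phase to a conductor-like polarizable continuum model of toluene at B3LYP-D3(BJ)/def2-SVP, in electronic energy, raises the barrier, counted from the separated molecules, by 1.7 kcal/mol. Then, going from the gas phase to the SMD (solvation model based on density) continuum model of toluene at B3LYP-D3(BJ)/def2-SVP, in electronic energy, raises the barrier, counted from the separated molecules, by 1.5 kcal/mol.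

Now I ask where the step leads. The step has a reaction energy in electronic energy between the minima at the two ends of the path at ωB97M-V/def2-TZVP//B3LYP-D3(BJ)/def2-SVP in the gas phase that comes to -52.7 kcal/mol. I note a reaction energy in electronic energy between the minima at the two ends of the path at B3LYP-D3(BJ)/def2-SVP in the gas phase that comes to -63.5 kcal/mol. I also note a reaction energy in electronic energy between the separate, relaxed molecules of the two sides at ωB97M-V/def2-TZVP//B3LYP-D3(BJ)/def2-SVP in the gas phase that comes to -56.9 kcal/mol. The blind forecast of -35.0 kcal/mol for the reaction energy in electronic energy between the separate, relaxed molecules of the two sides at ωB97M-V/def2-TZVP//B3LYP-D3(BJ)/def2-SVP in the gas phase lies 21.9 kcal/mol over the calculated value.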